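The question is how high the barrier is and what the transition state looks like for the step `COC[C@@]1(C(=O)OC)C[C@H:7]2[C:8](=O)[O:3][C@@H:6]1[CH:9]=[CH:5]2>>O=[C:8]=[O:3].COC[C@@]1(C(=O)OC)C[CH:7]=[CH:5][CH:9]=[CH:6]1`.

The forecaster's first thought on seeing the structures was that the lactone bridge should leave as carbon dioxide in one event, with both bridge bonds breaking together. The step drawn here, read from left to right, is a retro-Diels-Alder loss of carbon dioxide from the bicyclic adduct of a 2-pyrone and an alkene.

The drawing supplies the rest of the starting point. C6 and C7 are the two bridgeheads of the bicyclic skeleton. C6 carries O3 and C7 carries C8, and O3 and C8 are joined to each other, with a carbonyl oxygen on C8. Another bridge is the double bond between C9 and C5. The third bridge is a methylene group joined to the quaternary carbon, which holds the ester group and the methoxymethyl group. Two bonds break, C7-C8 and C6-O3. C8 and O3 leave as carbon dioxide, so O3-C8 rises to a double bond. The ring of the product diene is six-membered as drawn. In that ring C7-C5 and C9-C6 rise to double bonds, and C5-C9 drops to a single bond.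

The forecaster reasoned that both bridge bonds should be strongly stretched at the transition state. The forecaster argued that O3 would take up electron density and aid the lengthening of C6-O3. The forecaster reasoned that C7-C8 was longer to begin with and relatively stiff, so its distance at the transition state should be the greater of the two. The forecaster concluded that the transition state should be central. As to the height, the forecaster expected a conjugated diene to form and expected no strong electronic acceleration from the remote ester group. An estimate of the electronic barrier would rest on those two points.

Now the optimised structures. For the carbon-carbon bridge bond, the calculation opens with C7-C8 measuring 1.52 Å at the reactant end of the path and arrives at C7-C8 measuring 1.78 Å at the transition state. On this distance, the forecast of 2.25 Å for C7-C8 was 0.47 Å too long. The carbon-oxygen bridge bond goes from C6-O3 measuring 1.44 Å at the reactant end of the path to C6-O3 measuring 2.20 Å at the transition state. The forecast of 2.10 Å for C6-O3 was 0.10 Å too short, which counts as a hit. The motion across the top of the path is a vibration with a single imaginary frequency of 504i cm-1. Of the stretching of the two breaking bonds in the imaginary mode, C7-C8 makes up 65%.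

How far have the two breaking bonds come? Bond orders are Wiberg bond orders in the IAO basis and charges are IAO charges, at B3LYP-D3(BJ)/def2-SVP. The bond order of C6-O3 at the transition state, 0.27, is smaller than that of C7-C8, 0.60. C7-C8 has covered 37% of the way to its product bond order at the transition state, and C6-O3 has covered 71% of the way to its product bond order. On average the two breaking bonds stand at 54% of their change in bond order. Regarding the position on the path, the blind forecast that the transition state would be central holds: the transition state is central. Along the path C6-O3 changes before C7-C8, and the path has a single stage.

The ring bonds can be read at the same point: the calculation has a bond order of 1.27 for C7-C5 at the transition state, a bond order of 1.44 for C9-C6 and a bond order of 1.44 for C5-C9. In the departing fragment there is a bond order of 1.49 for O3-C8.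

What remains is the energy of the step. The level is ωB97M-V/def2-TZVP//B3LYP-D3(BJ)/def2-SVP in the gas phase and the energies are given in electronic energy, unless something else is named; a barrier is counted from the minimum at the reactant end of the path. Between the two ends the calculation has a -4.7 kcal/mol reaction energy in electronic energy between the minima at the two ends of the path at ωB97M-V/def2-TZVP//B3LYP-D3(BJ)/def2-SVP in the gas phase. The climb to the transition state comes out as a 40.2 kcal/mol barrier in electronic energy above the minimum at the reactant end of the path at ωB97M-V/def2-TZVP//B3LYP-D3(BJ)/def2-SVP in the gas phase. The blind forecast of 33.0 kcal/mol for the barrier in electronic energy above the minimum at the reactant end of the path at ωB97M-V/def2-TZVP//B3LYP-D3(BJ)/def2-SVP in the gas phase was 7.2 kcal/mol too low.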